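`Fc1ccc([C@H:5]2[CH:8]=[CH:7][S:2]2)cc1>>Fc1ccc(/[CH:5]=[CH:8]/[CH:7]=[S:2])cc1`

`C[Si](C)(C)C[C@@H:5]1[CH:8]=[CH:7][S:2]1>>C[Si](C)(C)C/[CH:5]=[CH:8]/[CH:7]=[S:2]`

The two reactions drawn here belong to one class: read from left to right, each is a four-electron ring opening of a 2H-thiete.

The two structures differ in one group, the substituent on C5: the 4-fluorophenyl member bears there a benzene ring with fluorine at the position opposite its link to C5, and the (trimethylsilyl)methyl member bears a methylene carbon that joins C5 to a silicon atom with three methyl groups. Everything else in the two reactants is the same. Each is a four-membered ring of S2, C5, C8 and C7, in which C7 and C8 share a double bond, S2 is bonded to both C5 and C7, and C5 is the saturated ring carbon, a stereocentre that also carries one hydrogen. In both reactions the S2-C5 bond breaks and the ring opens. S2-C7 rises to a double bond, C8-C5 rises to a double bond, and C7-C8 drops to a single bond. The changed group stands directly on C5, one end of the bond that breaks. Each product is an open-chain conjugated thioaldehyde, its C8-C5 double bond drawn trans, with the changed group at the chain end opposite the sulfur.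

The two barriers have the same kind of zero: the reactant at its lowest located minimum; the geometries come from B3LYP-D3(BJ)/def2-SVP for both levels; gaps of 1.0 kcal/mol or less are left uncalled; the kind of energy and the medium stay the same throughout: electronic energy, in the gas phase.

The 4-fluorophenyl member comes to a barrier of 21.0 kcal/mol at M06-2X/def2-TZVP, the (trimethylsilyl)methyl member to one of 19.2 kcal/mol, a gap of 1.8 kcal/mol with the (trimethylsilyl)methyl member as the lower.

The 4-fluorophenyl member's barrier stands at 21.6 kcal/mol and the (trimethylsilyl)methyl member's at 19.5 kcal/mol at ωB97M-V/def2-TZVP, a gap of 2.1 kcal/mol with the (trimethylsilyl)methyl member as the lower.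

Set against M06-2X/def2-TZVP, ωB97M-V/def2-TZVP moves the 4-fluorophenyl member's barrier by +0.6 kcal/mol and the (trimethylsilyl)methyl member's by +0.3 kcal/mol; the (trimethylsilyl)methyl member's barrier less the 4-fluorophenyl member's makes a gap of -1.8 kcal/mol before the change and of -2.1 kcal/mol after, a move of 0.3 kcal/mol.

Over 114 counted pairs, made of 91 reactions of this class, a barrier's move has a median size of 0.2 kcal/mol, a gap's move one of 0.1 kcal/mol, and eight of ten gaps move by no more than 0.7 kcal/mol; of the 71 pairs whose gap is called at M06-2X/def2-TZVP, the order at ωB97M-V/def2-TZVP is the same in 71, the reverse in none and too close to call in none; this pair is among those counted.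

Turning to a further pair of the class, carry the gap over from M06-2X/def2-TZVP to ωB97M-V/def2-TZVP unchanged and allow 0.7 kcal/mol, which covers eight cases of ten; the barriers themselves move at least twice as far: 0.2 kcal/mol in the median against 0.1 kcal/mol; the 0.7 kcal/mol comes from the spread of the gaps' moves and says nothing of the error of either level.

Worked on this pair: a move of 0.3 kcal/mol, within the allowance of 0.7 kcal/mol; the (trimethylsilyl)methyl member has the lower barrier at M06-2X/def2-TZVP and at ωB97M-V/def2-TZVP alike: the order holds.

How often such an estimate holds was counted on some computed cases of the class; for further cases it may hold less often.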